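Let us start with what is on the board: `C[Si](C)(C)C[N:2]=[N+:9]=[N-:5].C[C:4]#[CH:3]>>C[Si](C)(C)C[n:2]1[n:9][n:5][cH:3][c:4]1C`. N2, at one end of the azide, carries a methylene group, and that methylene carries a silicon atom with three methyl groups. N5, at the other end, carries no substituent, and N9 stands between them. On the alkyne, C4 bears a methyl group and C3 bears a hydrogen. The drawing tells us which end meets which: N2 meets the methyl-bearing carbon, and N5 meets the hydrogen-bearing carbon. The new bonds are N2-C4 and N5-C3, so N2, N9, N5, C3 and C4 close a ring of five atoms, and the methyl group on C4 ends up next to the substituted N2.

As drawn, from left to right, this step is a 1,3-dipolar cycloaddition of an azide to an alkyne.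

Now we can ask our questions. How high is the barrier of this step? Where do we count it from? And what happens to the number when we change the method on the same structures? We need a convention for the energies, and we fix it now: unless something else is named, barriers are counted from the separated molecules and given in electronic energy, in the gas phase, at ωB97M-V/def2-TZVP//B3LYP-D3(BJ)/def2-SVP. For our two molecules the calculation finds a barrier that comes to 20.0 kcal/mol in electronic energy above the separated molecules at ωB97M-V/def2-TZVP//B3LYP-D3(BJ)/def2-SVP in the gas phase.

Now the starting point. The two partners also form a complex, a minimum at the reactant end of the path, and that gives us a second place to count from. The same saddle point carries a barrier that comes to 24.0 kcal/mol in electronic energy above the complex of the two partners at ωB97M-V/def2-TZVP//B3LYP-D3(BJ)/def2-SVP in the gas phase. How far apart do these two zeros lie? Counted from the complex of the two partners the barrier in electronic energy at B3LYP-D3(BJ)/def2-SVP in the gas phase is 5.4 kcal/mol higher than counted from the separated molecules. One caution: in a basis of this size each partner borrows the other's basis functions once the two are close, which lowers the complex and the transition state by a few kcal/mol against the separated molecules (basis-set superposition).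

We go back to the separated molecules as our zero and turn to the method. The structures stay fixed on the board while we change only the way the energy is evaluated. What does each method give? Level after level on the same structures (the saddle point and the minima on both sides, from B3LYP-D3(BJ)/def2-SVP), the barrier in electronic energy above the separated molecules in the gas phase reads 14.0 kcal/mol at B3LYP-D3(BJ)/def2-SVP, 19.5 kcal/mol at B3LYP/6-31G(d), 20.0 kcal/mol at M06-2X/6-311+G(d,p), 17.1 kcal/mol at PBE0-D3(BJ)/def2-TZVP and 20.0 kcal/mol at ωB97M-V/def2-TZVP.

Let us take the shifts one at a time. To begin with, set against B3LYP-D3(BJ)/def2-SVP, B3LYP/6-31G(d)//B3LYP-D3(BJ)/def2-SVP raises the barrier, counted from the separated molecules, by 5.5 kcal/mol; both barriers are in electronic energy in the gas phase. Next, set against B3LYP-D3(BJ)/def2-SVP, M06-2X/6-311+G(d,p)//B3LYP-D3(BJ)/def2-SVP raises the barrier, counted from the separated molecules, by 6.0 kcal/mol; both barriers are in electronic energy in the gas phase. Finally, set against B3LYP-D3(BJ)/def2-SVP, PBE0-D3(BJ)/def2-TZVP//B3LYP-D3(BJ)/def2-SVP raises the barrier, counted from the separated molecules, by 3.1 kcal/mol; both barriers are in electronic energy in the gas phase.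

Where does the step lead? The ring closes with a reaction energy that comes to -70.7 kcal/mol in electronic energy between the minima at the two ends of the path at B3LYP-D3(BJ)/def2-SVP in the gas phase. We also have a reaction energy that comes to -72.2 kcal/mol in electronic energy between the minima at the two ends of the path at ωB97M-V/def2-TZVP//B3LYP-D3(BJ)/def2-SVP in the gas phase.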